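A: The forecaster had the structures, the bonds that change, the level, the medium and the question asked. It saw no number from the calculation.

B: What does the drawing show?

A: On the left stand the substrate and the pyrazolide, and on the right the product and chloride: `N(N1Cc2c(C1)cccc2)C(=O)c1cccn[c:2]1[Cl:9].[n-:1]1cccn1>>c1cccc2c1CN(NC(=O)c1cccn[c:2]1-[n:1]1cccn1)C2.[Cl-:9]`

B: What class of step is that?

A: The change drawn is an attack of an anionic nucleophile on an aromatic carbon that bears a halogen.

B: Which atoms matter?

A: C2 is a ring carbon that bears Cl9, and it is bonded to the ring nitrogen. The neighbouring ring carbon carries the carbonyl of the side chain. C2-N1 forms and C2-Cl9 breaks.

B: What did the forecaster make of C2?

A: The forecaster reasoned that the ring nitrogen should take up negative charge. It expected the carbonyl to help spread that charge.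

B: What would decide the height of the barrier?

A: The forecaster reasoned that the acidic hydrazide hydrogen should bind the pyrazolide strongly. It expected the anion to give up part of that binding to reach C2. It thought that the same hydrogen might keep some contact with the second pyrazole nitrogen or the departing chloride. That contact would recover part of the cost. The forecaster thought that a delocalised charge would make the pyrazolide a softer and weaker nucleophile. It reasoned that the anion should remain fairly reactive in the gas phase. The figure for the barrier would come from weighing these factors.

B: And the two bonds?

A: The forecaster reasoned that chloride would hold its charge better than pyrazolide. It expected a clearly exothermic step and a transition state between early and central. It expected C2-Cl9 to be clearly stretched and C2-N1 to be long beside its product length.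

B: Which setting do the calculated numbers belong to?

A: Barriers start from the complex of the two partners, as gas-phase free energy (298 K, 1 atm, Grimme's treatment of low modes). The energies and geometries are those of OrbMol v2, a neural network potential.

B: How large is the barrier?

A: The calculation yields a barrier of 18.4 kcal/mol. The blind forecast of 17.0 kcal/mol for the barrier lies 1.4 kcal/mol under the calculated value. One arrangement and conformer of the partners was followed, and a lower one may exist.

B: What lies between the two sides of the step?

A: The computed step has a reaction energy of -29.8 kcal/mol between the minima at either end, with the products together as one complex.

B: How far have the two bonds changed at the transition state?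

A: Wiberg bond orders and charges were taken from GFN2-xTB. The saddle point carries a bond order of 0.41 for C2-N1 in the transition structure and a bond order of 0.89 for C2-Cl9.

B: Now the lengths, beginning with the forming bond.

A: The computed geometry has C2-N1 at 1.42 Å at the path's product end. Beside it stands C2-N1 at 1.94 Å in the transition structure. The guess of 1.88 Å for C2-N1 is 0.06 Å shorter than the calculated value.

B: And the breaking bond?

A: The computed structures have C2-Cl9 of length 1.74 Å at the reactant end. Beside it stands C2-Cl9 at 1.80 Å at the transition state. The forecast of 2.00 Å for C2-Cl9 is 0.20 Å longer than the calculated value. The potential approximates ωB97M-V/def2-TZVPD. One shift fitted to DFT on like steps lowered the energy of the saddle point by three tenths of a kcal/mol. A hydrogen bond that is not drawn joins a hydrogen on nitrogen of the substrate to a ring nitrogen of the pyrazolide at the start and at the transition state.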